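A: Take the drawn structures. In `CC/[N:7]=[C:3](\C)[O:6][C:1](=O)c1ccc(Br)cc1` an ethyl group sits on N7 and a methyl group on C3, while C1 carries the carbonyl oxygen and the aryl ring. N7 is double-bonded to C3, and O6 links C3 to C1.

B: And what has to happen to that molecule?

A: The step as drawn is `CC/[N:7]=[C:3](\C)[O:6][C:1](=O)c1ccc(Br)cc1>>CC[N:7]([C:3](C)=[O:6])[C:1](=O)c1ccc(Br)cc1`. N7-C1 forms and O6-C1 breaks. C3-O6 rises to a double bond, and C3-N7 drops to a single bond.

B: What differs in the other member?

A: One group. The change sits on C1, an atom that gains one bond and loses another. The other member, `CC/[N:7]=[C:3](\C)[O:6][C:1](=O)c1ccccc1Cl`, has a 2-chlorophenyl group on C1 in place of the 4-bromophenyl group. Its chlorine stands on the ring carbon next to the one bound to C1. The bromine stands at the opposite end of its ring.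

B: What would one expect from the structures alone?

A: The forecaster reasoned that the aryl group would act mostly through C1. It expected the distant bromine to make C1 only slightly more electrophilic. Chlorine beside the carbonyl should withdraw electrons from C1 over a short path, and it should also twist the ring and weaken the conjugation in the reactant. The forecaster judged that the chlorine's nearness to the incoming nitrogen would count against these effects, but would not outweigh them. The forecaster concluded that the 2-chlorophenyl member should have the lower barrier, and it guessed a size for the gap.

B: The barriers, then.

A: The level is ωB97M-V/def2-TZVP//B3LYP-D3(BJ)/def2-SVP in the gas phase, the energies are given in electronic energy and a barrier is counted from the reactant at its lowest located minimum, unless something else is named. The blind forecast that the 2-chlorophenyl member would have the lower barrier holds: the barrier in electronic energy above the reactant at its lowest located minimum at ωB97M-V/def2-TZVP//B3LYP-D3(BJ)/def2-SVP in the gas phase for the 2-chlorophenyl member, 17.9 kcal/mol, is lower than that for the 4-bromophenyl member, 21.5 kcal/mol. The blind forecast of 1.5 kcal/mol for the gap by which the 2-chlorophenyl member would lie below the other, both barriers taken in electronic energy above the reactant at its lowest located minimum at ωB97M-V/def2-TZVP//B3LYP-D3(BJ)/def2-SVP in the gas phase, came out 2.1 kcal/mol too small.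

B: Stated from one member to the other?

A: The barrier in electronic energy above the reactant at its lowest located minimum at ωB97M-V/def2-TZVP//B3LYP-D3(BJ)/def2-SVP in the gas phase of the 4-bromophenyl member lies 3.6 kcal/mol above that of the 2-chlorophenyl member.

B: Now the transition states. The group sits on C1, so what of N7-C1 and O6-C1?

A: By bond order is meant the Wiberg bond order in the IAO basis, at B3LYP-D3(BJ)/def2-SVP. Set side by side, the two members are about the same in the N7-C1 distance, the O6-C1 distance, the mean share of their change in bond order that the two forming and breaking bonds have made and the synchronicity, all at the transition state.

B: How do the two bonds at C1 stand against each other in the 4-bromophenyl member?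

A: O6-C1 and N7-C1 are about equally far along at the transition state of the 4-bromophenyl member.

B: And where does the saddle point sit on the path?

A: The transition state is central in both members.

B: Where does the step end?

A: The reaction energy in electronic energy between the reactant and the product, each at its lowest located minimum at ωB97M-V/def2-TZVP//B3LYP-D3(BJ)/def2-SVP in the gas phase for the 4-bromophenyl member, -12.5 kcal/mol, is higher than that for the 2-chlorophenyl member, -17.8 kcal/mol.

B: What do the barriers look like with the method used for the geometries?

A: The barrier in electronic energy above the reactant at its lowest located minimum at B3LYP-D3(BJ)/def2-SVP in the gas phase for the 2-chlorophenyl member, 16.4 kcal/mol, is lower than that for the 4-bromophenyl member, 20.5 kcal/mol.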